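`[H]/N=[C:9](/N)[N+:3]([O-:6])=[CH2:8]`

The bond C8-C9 forms and the bond C9-N3 breaks: these are the two changes that turn `[H]/N=[C:9](/N)[N+:3]([O-:6])=[CH2:8]` into `[H]/N=[C:9](/N)[CH2:8][N:3]=[O:6]`. In the reactant, N3 carries a positive formal charge and holds three partners: the oxide oxygen O6, the methylene carbon C8 through a double bond, and the amidine carbon C9. In the product, C9 is attached to C8, and N3 keeps only C8 and O6. The amidine group therefore moves from nitrogen to the neighbouring carbon. Along with this shift, C8-N3 drops to a single bond and N3-O6 rises to a double bond, so that both formal charges vanish and a nitroso group stands at the end of the chain. At the saddle point three of the four labelled atoms, C8, C9 and N3, form a ring, and the changing bond N3-O6 lies outside it.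

The saddle point and the minima on both sides of it were optimised at B3LYP-D3(BJ)/def2-SVP in the gas phase; every other level enters as a single point on those structures. How high is the barrier of this shift, and by how much does the number differ when another level evaluates the same structures? For what comes next, energies are given in electronic energy at B3LYP-D3(BJ)/def2-SVP in the gas phase, unless something else is named, and a barrier is counted from the minimum at the reactant end of the path.

The shifts are taken before the barriers, starting with the level that shares the basis set of the optimisation. For the migration of C9, going from B3LYP-D3(BJ)/def2-SVP to B3LYP/def2-SVP//B3LYP-D3(BJ)/def2-SVP, in electronic energy in the gas phase, moves the barrier, counted from the minimum at the reactant end of the path, by 0.3 kcal/mol, which counts as about the same. Next come the two levels with the triple-zeta basis set. With the one, going from B3LYP-D3(BJ)/def2-SVP to M06-2X/def2-TZVP//B3LYP-D3(BJ)/def2-SVP, in electronic energy in the gas phase, moves the barrier, counted from the minimum at the reactant end of the path, by 0.8 kcal/mol, which counts as about the same. With the other, going from B3LYP-D3(BJ)/def2-SVP to ωB97M-V/def2-TZVP//B3LYP-D3(BJ)/def2-SVP, in electronic energy in the gas phase, moves the barrier, counted from the minimum at the reactant end of the path, by 0.4 kcal/mol, which counts as about the same.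

What are the barriers themselves, in the same order of levels? For the step from `[H]/N=C(/N)[N+](=C)[O-]` to `[H]/N=C(/N)CN=O`, the barrier in electronic energy above the minimum at the reactant end of the path in the gas phase, always with the saddle point and the minima on both sides as optimised at B3LYP-D3(BJ)/def2-SVP, comes to 49.8 kcal/mol at B3LYP-D3(BJ)/def2-SVP, 50.1 kcal/mol at B3LYP/def2-SVP, 50.6 kcal/mol at M06-2X/def2-TZVP and 50.2 kcal/mol at ωB97M-V/def2-TZVP.

Where does the product minimum lie relative to the reactant minimum? The optimisation level yields a 6.9 kcal/mol reaction energy in electronic energy between the minima at the two ends of the path at B3LYP-D3(BJ)/def2-SVP in the gas phase. The single point with the same basis set has a 6.9 kcal/mol reaction energy in electronic energy between the minima at the two ends of the path at B3LYP/def2-SVP//B3LYP-D3(BJ)/def2-SVP in the gas phase. The calculation then finds a 4.1 kcal/mol reaction energy in electronic energy between the minima at the two ends of the path at M06-2X/def2-TZVP//B3LYP-D3(BJ)/def2-SVP in the gas phase. The remaining value is a 2.2 kcal/mol reaction energy in electronic energy between the minima at the two ends of the path at ωB97M-V/def2-TZVP//B3LYP-D3(BJ)/def2-SVP in the gas phase.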